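`[N-:2]=[N+:9]=[O:6].COC(=O)[C:7]1=[CH:4]C(=O)C=CC1=O>>COC(=O)[C@:7]12C(=O)C=CC(=O)[C@H:4]1[N:2]=[N:9][O:6]2`

`[N-:2]=[N+:9]=[O:6].CC(=O)[C:7]1=[CH:4]C(=O)C=CC1=O>>CC(=O)[C@:7]12C(=O)C=CC(=O)[C@H:4]1[N:2]=[N:9][O:6]2`

Read from left to right, both reactions drawn here are of one class: each is a 1,3-dipolar cycloaddition of nitrous oxide to an alkene.

The methoxycarbonyl member and the acetyl member share nitrous oxide as one partner: a chain of three atoms, N2, N9 and O6, with N9 in the middle, a formal positive charge on N9 and a formal negative charge on N2. They also share the ring of the other partner, a benzoquinone: six carbon atoms, two ketone carbonyl groups opposite each other, and two carbon-carbon double bonds between them. One of these double bonds joins C7 and C4 and is the one that reacts; the other carries only hydrogen atoms and stays as drawn. C4 bears a hydrogen atom. In both members O6-C7 forms and N2-C4 forms, while O6-N9 and C7-C4 each drop to a single bond. No bond breaks in the drawing. The one group that differs stands on C7, an atom that receives a new bond: in the methoxycarbonyl member it is an ester group, with a methoxy group on its carbonyl carbon, and in the acetyl member it is a ketone group, with a methyl group on its carbonyl carbon. Each product is a bicycle: a ring of the five atoms O6, N9, N2, C4 and C7 is fused to the six-membered ring through C4-C7. C7 now carries the varied group, O6, C4 and a ring carbonyl carbon.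

A barrier means, for both members, the height above the separated molecules; which barrier is the lower is said only for gaps over 1.0 kcal/mol; the kind of energy and the level stay the same throughout: electronic energy, at B3LYP-D3(BJ)/def2-SVP; the energies in both media rest on the geometries optimised in the gas phase.

In the gas phase one finds a barrier of 26.2 kcal/mol for the methoxycarbonyl member and of 24.8 kcal/mol for the acetyl member: the acetyl member has the lower barrier, by 1.4 kcal/mol.

In a conductor-like polarizable continuum model of toluene the calculation gives 26.7 kcal/mol for the methoxycarbonyl member and 25.4 kcal/mol for the acetyl member; the acetyl member's is the lower by 1.3 kcal/mol.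

From the gas phase to the conductor-like model of toluene the methoxycarbonyl member's barrier moves by +0.5 kcal/mol and the acetyl member's by +0.6 kcal/mol: the gap (the acetyl member's barrier less the methoxycarbonyl member's) goes from -1.4 kcal/mol to -1.3 kcal/mol and so moves by 0.1 kcal/mol.

With 107 pairs of 124 reactions of this class counted, 0.2 kcal/mol is the median size of a barrier's move and 0.3 kcal/mol that of a gap's; eight of ten gaps move by 0.6 kcal/mol or less; among the 56 pairs with a called gap in the gas phase the order is the same in the conductor-like model of toluene for 54, the other way round for none and too close to call for 2; this pair is one of those counted.

If a further pair of this class is in question, the estimate of the gap in the conductor-like model of toluene is the gap in the gas phase, to within 0.6 kcal/mol in eight cases of ten; a single barrier moves no further here than a gap: 0.2 kcal/mol in the median against 0.3 kcal/mol; none of these numbers says how accurate the continuum model is.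

For this pair the gap's move is 0.1 kcal/mol: within the 0.6 kcal/mol that covers eight cases of ten; the order of the two holds, with the acetyl member the lower in the gas phase as in the conductor-like model of toluene.

How often such an estimate holds was counted on some computed cases of the class; for further cases it may hold less often.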